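`CO[c:8]1o[cH:5][cH:3][cH:9]1.NC(=O)[CH:1]=[CH2:2]`

At the saddle point the reacting atoms C8, C9, C3, C5, C2 and C1 close a ring of six atoms, and every bond that changes lies in this ring. The diene is `CO[c:8]1o[cH:5][cH:3][cH:9]1`, a furan that carries a methoxy group on C8; its partner is the alkene `NC(=O)[CH:1]=[CH2:2]`, whose C1 carries the carboxamide group and whose C2 is a methylene end. Two bonds form: C8-C1 forms at the carbon with the methoxy group, and C5-C2 forms at the unsubstituted carbon next to the ring oxygen. Inside the former furan, C8-C9 drops to a single bond, C3-C5 drops to a single bond, and C9-C3 rises to a double bond. In the alkene, C1-C2 drops to a single bond. The product is the oxygen-bridged bicycle `CO[C@:8]12[CH:9]=[CH:3][C@H:5]([CH2:2][C@@H:1]1C(N)=O)O2`, in which the amide-bearing C1 stands next to the bridgehead C8. The approach is endo, and the acrylamide is s-cis.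

The saddle point and the minima on both sides were optimised at B3LYP-D3(BJ)/def2-SVP; each further level is a single point on those structures. How high is the barrier at the level of the geometries, and how much energy does the addition release there? What do the other levels give for the same quantities? As a convention, energies are given in electronic energy at B3LYP-D3(BJ)/def2-SVP in the gas phase, unless something else is named, and a barrier is counted from the separated molecules. The optimisation yields a barrier of 11.1 kcal/mol in electronic energy above the separated molecules at B3LYP-D3(BJ)/def2-SVP in the gas phase. The product side comes with a -17.2 kcal/mol reaction energy in electronic energy between the separate, relaxed molecules of the two sides at B3LYP-D3(BJ)/def2-SVP in the gas phase.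

The next level in turn returns a barrier of 12.0 kcal/mol in electronic energy above the separated molecules at M06-2X/6-31G(d)//B3LYP-D3(BJ)/def2-SVP in the gas phase. As for the difference, set against B3LYP-D3(BJ)/def2-SVP, M06-2X/6-31G(d)//B3LYP-D3(BJ)/def2-SVP moves the barrier, counted from the separated molecules, by 0.9 kcal/mol, which counts as about the same, both in electronic energy in the gas phase. The same single points furnish a -23.5 kcal/mol reaction energy in electronic energy between the separate, relaxed molecules of the two sides at M06-2X/6-31G(d)//B3LYP-D3(BJ)/def2-SVP in the gas phase.

Two levels remain, and they share a functional. With the basis set of the geometries, the single points produce a barrier of 13.9 kcal/mol in electronic energy above the separated molecules at ωB97X-D/def2-SVP//B3LYP-D3(BJ)/def2-SVP in the gas phase. Here, set against B3LYP-D3(BJ)/def2-SVP, ωB97X-D/def2-SVP//B3LYP-D3(BJ)/def2-SVP raises the barrier, counted from the separated molecules, by 2.8 kcal/mol, both in electronic energy in the gas phase. For the whole step this means a -22.6 kcal/mol reaction energy in electronic energy between the separate, relaxed molecules of the two sides at ωB97X-D/def2-SVP//B3LYP-D3(BJ)/def2-SVP in the gas phase. With the other basis set, the result is a barrier of 15.2 kcal/mol in electronic energy above the separated molecules at ωB97X-D/6-311+G(d,p)//B3LYP-D3(BJ)/def2-SVP in the gas phase. The step as a whole has a -20.3 kcal/mol reaction energy in electronic energy between the separate, relaxed molecules of the two sides at ωB97X-D/6-311+G(d,p)//B3LYP-D3(BJ)/def2-SVP in the gas phase. Finally, set against B3LYP-D3(BJ)/def2-SVP, ωB97X-D/6-311+G(d,p)//B3LYP-D3(BJ)/def2-SVP raises the barrier, counted from the separated molecules, by 4.1 kcal/mol, both in electronic energy in the gas phase.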